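`CO[C:3]1=[C:2](c2ccccn2)[CH2:8][N:5]=[N:7][CH2:9]1>>CO[C:3]([C:2](c1ccccn1)=[CH2:8])=[CH2:9].[N:5]#[N:7]`

`CO[C:3]1=[C:2](C2OCCO2)[CH2:8][N:5]=[N:7][CH2:9]1>>CO[C:3]([C:2](C1OCCO1)=[CH2:8])=[CH2:9].[N:5]#[N:7]`

The pair shown is made of two reactions of a single class: each time, from left to right as drawn, a retro-Diels-Alder loss of dinitrogen from a 3,6-dihydropyridazine to a diene.

The single change between the two structures lies on C2: the 2-pyridyl member carries a 2-pyridyl ring there, bonded through the ring carbon next to the ring nitrogen, and the 1,3-dioxolan-2-yl member carries a 1,3-dioxolan-2-yl ring, bonded through the carbon between its two oxygens. On the left-hand side of each reaction stands one molecule, with a six-membered ring of C2, C3, C9, N7, N5 and C8. On the right-hand side stand two molecules: an open-chain diene and dinitrogen. The bond changes are the same in both members. C8-N5 and C9-N7 break, which opens the ring and leaves N5 and N7 as dinitrogen. C8-C2 rises to a double bond, and C3-C9 rises to a double bond. N7-N5 rises to a triple bond. C2-C3 drops to a single bond. The changed group thus sits directly on an atom whose bonds change, on both sides of the reaction. On the left-hand side, C2 is the ring neighbour of C8, the carbon that loses its bond to N5. On the right-hand side, C2 is an inner carbon of the diene.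

Lower means more negative or less positive, and a lower member is named only where the two differ by more than 1.0 kcal/mol; the structures of reactants and products were optimised once, at B3LYP-D3(BJ)/def2-SVP, and both levels use them; a reaction energy is, for both members, the difference between the separate, relaxed molecules of the two sides, left-hand side subtracted from right-hand side; what is compared throughout is the electronic reaction energy in the gas phase. The 2-pyridyl member's reaction energy at M06-2X/def2-TZVP amounts to -38.7 kcal/mol, the 1,3-dioxolan-2-yl member's to -40.7 kcal/mol: the 1,3-dioxolan-2-yl member is lower in reaction energy by 2.0 kcal/mol. At ωB97M-V/def2-TZVP the 2-pyridyl member shows a reaction energy of -38.1 kcal/mol, the 1,3-dioxolan-2-yl member one of -39.1 kcal/mol: too close to call, the difference being 1.0 kcal/mol. The difference, the 1,3-dioxolan-2-yl member's reaction energy less the 2-pyridyl member's, is itself a reaction energy: that of a formal exchange, the 1,3-dioxolan-2-yl member's reaction run forwards and the 2-pyridyl member's run backwards. From M06-2X/def2-TZVP to ωB97M-V/def2-TZVP, +0.6 kcal/mol is the shift of the 2-pyridyl member's reaction energy and +1.6 kcal/mol that of the 1,3-dioxolan-2-yl member's; with its sign, the difference is -2.0 kcal/mol before and -1.0 kcal/mol after the change, 1.0 kcal/mol apart. In this class, where 315 pairs of 253 reactions are counted, a reaction energy shifts by 1.2 kcal/mol in the median, a difference by 0.3 kcal/mol (sizes only); eight in ten differences change by 0.6 kcal/mol at most; a lower member can be named at M06-2X/def2-TZVP in 227 pairs: at ωB97M-V/def2-TZVP the same member is lower in 211, the other in none, and the call is too close in 16; this pair is one of the pairs counted for the class. In the case of one more pair from this class, take the difference as it stands at M06-2X/def2-TZVP and use that value at ωB97M-V/def2-TZVP: eight pairs out of ten stay within 0.6 kcal/mol; in 211 of the 227 ranked pairs the lower member stays the same; for a single reaction energy the median shift is 1.2 kcal/mol: at least twice a difference's 0.3 kcal/mol; whether either level is right in itself, these counts do not say. Carried over unchanged, this pair's difference would be off by 1.0 kcal/mol, outside the 0.6 kcal/mol allowed; and a ranking is possible at M06-2X/def2-TZVP (the 1,3-dioxolan-2-yl member lower) but not at ωB97M-V/def2-TZVP.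

How often such an estimate holds was counted on some computed cases of the class; for further cases it may hold less often.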